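Two bonds are at stake in this reaction, `C[C:2](=[O:8])[C@@H:4](C1OCCO1)[SiH3:5]>>C/[C:2]([O:8][SiH3:5])=[CH:4]\C1OCCO1`: Si5-O8 has to be made and Si5-C4 has to be broken. What do you have on the left? The starting molecule, `C[C:2](=[O:8])[C@H:4]([SiH3:5])C1OCCO1`, is a ketone: C2 carries a methyl group and is double-bonded to O8. The other neighbour of C2 is C4. Which groups does C4 bear? It bears one hydrogen, the silyl group through Si5, and a dioxolane ring, joined through the ring carbon that stands between the two ring oxygens. That ring has five members, three carbons and two oxygens. With four different neighbours, C4 is a stereocentre as drawn. And on the right? The product, `C/[C:2](=[CH:4]\C1OCCO1)[O:8][SiH3:5]`, is a silyl enol ether: O8 now joins C2 to Si5, and C2 is double-bonded to C4.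

The step drawn here, read from left to right, is a 1,3-shift of a silyl group from carbon to oxygen.

Now walk through the step atom by atom. Si5 starts on C4 and ends on O8, so Si5-C4 breaks and Si5-O8 forms. Where do C4 and O8 stand relative to each other? They are the two ends of a chain of three atoms, with C2 in the middle. What happens inside that chain? C4-C2 rises to a double bond. C2-O8 drops to a single bond. Those two atom pairs stay joined on both sides of the arrow, so neither bond counts as formed or broken. Now look at what each reacting atom has around it in the product. C4 has three neighbours: C2, the ring carbon and its hydrogen. O8, which has C2 as its one neighbour in the ketone, has two, C2 and Si5. C2 keeps its methyl group throughout. Si5 keeps its three hydrogens, and the dioxolane ring stays attached to C4 through the same ring carbon. Every atom on both sides is drawn neutral.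

How far a bond has come means the share that it has made of its change in Wiberg bond order between the path's two ends; energies are electronic, at B3LYP-D3(BJ)/def2-SVP, in the gas phase, counted from the minimum at the reactant end of the path. The barrier comes to 30.2 kcal/mol, the reaction energy to -3.9 kcal/mol. The saddle point in numbers: Si5-O8 1.91 Å (bond order 0.46) and Si5-C4 2.26 Å (bond order 0.41). The 171 steps of its class, computed alike, have a median of 54% for how far the two forming and breaking bonds have come at the saddle point, and eight of ten lie between 52% and 55%; here it is 54% on the mean: this step lies at that median. Of these steps the half with a reaction energy of -7.8 kcal/mol or under has its saddle points at a median of 53%, the other half at 55%: in this class the bonds have come less far at the saddle points of the more downhill steps; this step is of the less downhill half. Three classes computed alike, in the order of their median reaction energies, each with that median and with the median of how far the bonds have come at its saddle points: a 1,3-dipolar cycloaddition of a nitrile imine to an imine, 42 steps: -52.4 kcal/mol, 21%; a transfer of two hydrogens from formic acid to an imine, drawn as one step, 109 steps: -19.2 kcal/mol, 49%; this step's class, 171 steps: -7.8 kcal/mol, 54%. On a next step of this step's class allow for 2 points to either side of the class's median: eight of ten or more of its steps lie within that; less far the more downhill that next step is.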